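Let us start at the reactant end, where you have two separate molecules and every bond is still as drawn. One partner is `[CH:3]#[N+:7][NH-:2]`, a chain of three heavy atoms: the carbon C3, the central nitrogen N7 with its formal positive charge, and the terminal nitrogen N2 with its formal negative charge. The other partner is `CCOC(=O)/[CH:6]=[CH:1]/C`. Here the double bond C6-C1 carries the ester group on C6 and a methyl group on C1. The product is `CCOC(=O)[C@@H:6]1[CH:3]=[N:7][NH:2][C@H:1]1C`, a ring of five atoms as drawn.

What has to happen to get there? Read it off the labels. C3-C6 forms, and so does N2-C1. These two new bonds tie the ends of the three-atom chain to the two alkene carbons. C3-N7 drops to a double bond, and C6-C1 drops to a single bond. At the transition state the reacting atoms form a ring of five atoms, and the ester carbonyl group is s-cis to the reacting double bond C6-C1.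

That leaves you with three questions. Where on the path does the transition state lie? How high is it? And do the two new bonds change as a pair, or one and then the other?

You need two conventions for the walk. On the energies: unless something else is named, an energy here is an electronic energy at B3LYP-D3(BJ)/def2-SVP in the gas phase, and a barrier is counted from the complex of the two partners. On the bonds: by bond order is meant the Wiberg bond order in the IAO basis, by charge the IAO charge.

Now walk along the path. Look at the two gaps that have to close, carbon to carbon and nitrogen to carbon. In the calculation, at 3% of the stretch of the path in which the bonds change the electronic energy at B3LYP-D3(BJ)/def2-SVP in the gas phase is 6.6 kcal/mol above the complex of the two partners, with C3-C6 at 2.76 Å (bond order 0.05), N2-C1 at 2.63 Å (0.07). Keep both distances and both bond orders in mind, side by side.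

Where is the top of the hill? The computed path says that the transition state comes at 36% of the stretch of the path in which the bonds change. And how does that count in terms of the bonds themselves? Judged by how far the bond changes have come, the transition state is early. You can also ask which of the two new bonds has come further there, and the answer is that at the transition state, N2-C1 and C3-C6 are about equally far along.

How high is that top? The path's own level gives an 11.3 kcal/mol barrier in electronic energy above the complex of the two partners at B3LYP-D3(BJ)/def2-SVP in the gas phase. A single-point energy on the same geometry gives an 11.6 kcal/mol barrier in electronic energy above the complex of the two partners at ωB97M-V/def2-TZVP//B3LYP-D3(BJ)/def2-SVP in the gas phase.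

Past the saddle point, keep watching the same two contacts. Is there a resting place on the way to the ring? For this reaction the path has a single stage.

Now go to the product end and look again at the two bonds that close the ring. There, at 97% of the stretch of the path in which the bonds change the electronic energy at B3LYP-D3(BJ)/def2-SVP in the gas phase is 41.3 kcal/mol below the complex of the two partners, with C3-C6 at 1.63 Å (bond order 0.92), N2-C1 at 1.61 Å (0.91).

One question is still open, the one about the order of the two new bonds. You have seen them side by side at two places, and the whole path is what settles it: along the path N2-C1 and C3-C6 change together.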